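`C[C:8](C)=[N:6]/[C:1](N)=[CH:5]\N`

Let us take this case from the bonds, as always. One new bond has to be made: C8-C5 forms. No bond is broken outright. Three others change their order within the same chain of atoms: C1-C5 drops to a single bond, C1-N6 rises to a double bond, and C8-N6 drops to a single bond.

Now look at the starting structure, `C[C:8](C)=[N:6]/[C:1](N)=[CH:5]\N`. You see a chain of four reacting atoms, C8, N6, C1 and C5. C8 carries two methyl groups and is doubly bonded to N6. N6 is singly bonded to C1, which carries an amino group. C1 is doubly bonded to C5, which carries a second amino group and one hydrogen. The two ends of this chain are C8 and C5, so joining them closes a ring. How many atoms does that ring have? Four, and you find them in the product, `C[C:8]1(C)[N:6]=[C:1](N)[CH:5]1N`. There the only double bond left in the ring lies between N6 and C1.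

What is open, then? How high is the climb? Where on the path does the transition state lie? And how long is the new bond at each place where we stop to look?

Two conventions come in here, and then we walk. For the energies, the level is B3LYP-D3(BJ)/def2-SVP in the gas phase and the energies are given in electronic energy, unless something else is named; a barrier is counted from the minimum at the reactant end of the path. For the electronic bookkeeping, the charges are IAO charges and the bond orders are of Wiberg's kind, in the IAO basis.

Start near the reactant end and keep your eye on the two chain ends, C8 and C5. The calculation gives the following situation for them: 4% into the stretch of the path in which the bonds change, the electronic energy at B3LYP-D3(BJ)/def2-SVP in the gas phase stands at 28.1 kcal/mol above the minimum at the reactant end of the path; C8-C5 is 2.62 Å long (bond order 0.11).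

Next, where is the top? According to the calculation, the transition state comes at 48% of the stretch of the path in which the bonds change. Does the course of the bond changes place it at the same kind of spot? By the calculation, judged by how far the bond changes have come, the transition state is central. And the new bond itself? The calculation finds that C8-C5 is half changed at 52% of the stretch of the path in which the bonds change. Are there separate phases to this ring closure? In the calculation, the path runs in one stage.

Now move on to the product side of the top and look again at the same pair of atoms. How long is their distance there, and what does the energy stand at? In the calculation, 76% into the stretch of the path in which the bonds change, the electronic energy at B3LYP-D3(BJ)/def2-SVP in the gas phase stands at 32.2 kcal/mol above the minimum at the reactant end of the path; C8-C5 is 1.97 Å long (bond order 0.73).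

That leaves the height of the climb. For the path we have just walked, the calculation gives a barrier of 40.6 kcal/mol in electronic energy above the minimum at the reactant end of the path at B3LYP-D3(BJ)/def2-SVP in the gas phase. On the same geometries, the second calculation gives a barrier of 41.4 kcal/mol in electronic energy above the minimum at the reactant end of the path at ωB97M-V/def2-TZVP//B3LYP-D3(BJ)/def2-SVP in the gas phase.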